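In `C[S@@:2](=O)[O:8][CH2:3][C:9](c1ccc(F)cc1)=[CH2:4]`, S2 carries a methyl group and a terminal oxygen and is tied through O8 to the methylene carbon C3. C3 is attached to C9, which bears a para-fluorophenyl group and the methylene end C4.

The reaction as drawn is `C[S@@:2](=O)[O:8][CH2:3][C:9](c1ccc(F)cc1)=[CH2:4]>>C[S@:2](=O)([CH2:4][C:9](c1ccc(F)cc1)=[CH2:3])=[O:8]`. The step drawn here, read from left to right, is a [2,3] rearrangement of an allyl sulfinate to an allyl sulfone. Read from the drawing, C4-S2 forms and C3-O8 breaks. C4-C9 drops to a single bond, C9-C3 rises to a double bond, and O8-S2 rises to a double bond. S2 ends up carrying the methyl group, two doubly bonded oxygens and C4. The reacting atoms S2, O8, C3, C9 and C4 form a ring of five atoms at the transition state.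

The forecaster reasoned that the step would run thermally at moderate temperature. It expected the aryl group on C9 to take a little off the barrier. The forecaster reasoned that a sulfone would be much more stable than its isomeric sulfinate ester. Trading a weak sulfur-oxygen single bond and a carbon-oxygen single bond for a strong sulfur-oxygen double bond and a carbon-sulfur single bond should release energy.

Energies now enter the argument. What follows is electronic energy at ωB97M-V/def2-TZVP on geometries from B3LYP-D3(BJ)/def2-SVP in the gas phase wherever nothing else is named, with each barrier counted from the reactant at its lowest located minimum. The saddle point stands at a barrier in electronic energy above the reactant at its lowest located minimum at ωB97M-V/def2-TZVP//B3LYP-D3(BJ)/def2-SVP in the gas phase that comes to 35.9 kcal/mol. On the height of this climb, the blind forecast of 28.0 kcal/mol for the barrier in electronic energy above the reactant at its lowest located minimum at ωB97M-V/def2-TZVP//B3LYP-D3(BJ)/def2-SVP in the gas phase lies 7.9 kcal/mol under the calculated value.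

Zero-point energy is the first correction, and with it the calculation reaches a barrier in electronic energy with zero-point energy above the reactant at its lowest located minimum at ωB97M-V/def2-TZVP//B3LYP-D3(BJ)/def2-SVP in the gas phase that comes to 34.6 kcal/mol. Enthalpy comes next, with a barrier in enthalpy above the reactant at its lowest located minimum at ωB97M-V/def2-TZVP//B3LYP-D3(BJ)/def2-SVP in the gas phase that comes to 34.3 kcal/mol. The free energy of activation is the difference in Gibbs free energy between the saddle point and the reactant at a given temperature and standard state. The harmonic treatment gives a barrier in free energy (harmonic, 1 atm) above the reactant at its lowest located minimum at ωB97M-V/def2-TZVP//B3LYP-D3(BJ)/def2-SVP in the gas phase that comes to 35.1 kcal/mol. Its standard-state partner is a barrier in free energy (harmonic, 1 M) above the reactant at its lowest located minimum at ωB97M-V/def2-TZVP//B3LYP-D3(BJ)/def2-SVP in the gas phase that comes to 35.1 kcal/mol. A separate treatment of low modes brings a barrier in free energy (low modes after Grimme, 1 atm) above the reactant at its lowest located minimum at ωB97M-V/def2-TZVP//B3LYP-D3(BJ)/def2-SVP in the gas phase that comes to 34.9 kcal/mol. The standard state then changes, and the count stands at a barrier in free energy (low modes after Grimme, 1 M) above the reactant at its lowest located minimum at ωB97M-V/def2-TZVP//B3LYP-D3(BJ)/def2-SVP in the gas phase that comes to 34.9 kcal/mol. Going from electronic energy to free energy (low modes after Grimme, 1 M) at B3LYP-D3(BJ)/def2-SVP in the gas phase moves the barrier, counted from the reactant at its lowest located minimum, by 1.0 kcal/mol, which counts as about the same.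

The zero of the count is a choice as well. The reactant at its lowest located minimum is one starting point, and the minimum at the reactant end of the path is another. The calculation then yields a barrier in electronic energy above the minimum at the reactant end of the path at ωB97M-V/def2-TZVP//B3LYP-D3(BJ)/def2-SVP in the gas phase that comes to 36.8 kcal/mol.

The step leads to the sulfone. The path has a -10.8 kcal/mol reaction energy in electronic energy between the minima at the two ends of the path at ωB97M-V/def2-TZVP//B3LYP-D3(BJ)/def2-SVP in the gas phase. The geometry method assigns a 3.9 kcal/mol reaction energy in electronic energy between the minima at the two ends of the path at B3LYP-D3(BJ)/def2-SVP in the gas phase. The relaxed molecules show a -11.8 kcal/mol reaction energy in electronic energy between the separate, relaxed molecules of the two sides at ωB97M-V/def2-TZVP//B3LYP-D3(BJ)/def2-SVP in the gas phase. The blind forecast of -21.0 kcal/mol for the reaction energy in electronic energy between the separate, relaxed molecules of the two sides at ωB97M-V/def2-TZVP//B3LYP-D3(BJ)/def2-SVP in the gas phase lies 9.2 kcal/mol under the calculated value.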